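Notes on one step, `O=[C:9]1[CH2:6][CH:2]=[C:1](c2ccccc2Cl)[CH2:5][O:3]1>>O=[C:9]=[O:3].Clc1ccccc1[C:1]([CH:2]=[CH2:6])=[CH2:5]`. Two bonds have to break, C6-C9 and C5-O3, and no new bond forms between atoms that were apart in the reactant. The rest is bond order. C6-C2 rises to a double bond. C1-C5 rises to a double bond. O3-C9 rises to a double bond. C2-C1 drops to a single bond.

Walk round the reactant, `O=[C:9]1[CH2:6][CH:2]=[C:1](c2ccccc2Cl)[CH2:5][O:3]1`. C9 is the carbonyl carbon of a cyclic ester, bonded to the ring oxygen O3 and to the methylene carbon C6. C6 is bonded to C2, which carries one hydrogen. C2 is double-bonded to C1, and C1 carries the aryl group and is bonded to the methylene carbon C5. C5 is bonded to O3, and that completes a six-membered ring. The chlorine stands on the aryl ring, on the carbon next to the one attached to C1.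

Now cut the ring at the two breaking bonds. That leaves two fragments. One is C9 with O3 and the carbonyl oxygen it already has: C9 ends with two double bonds to oxygen, and that is carbon dioxide, `O=C=O`. The other is the four-carbon chain C5, C1, C2, C6, the diene `Clc1ccccc1[C:1]([CH:2]=[CH2:6])=[CH2:5]`. In the reactant the chain has one double bond, in its middle, between C2 and C1; in the product the double bonds stand at the two ends of the chain, and the bond in the middle is single. No hydrogen moves: C5 and C6 are methylene carbons on both sides, C2 keeps its hydrogen, and the aryl group stays on C1. The only ring left in the products is the aryl ring. How high is the saddle point on the way from the ring to the two fragments?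

Energies are electronic, at B3LYP-D3(BJ)/def2-SVP; the barrier is counted from the minimum at the reactant end of the path; each number in a solvent rests on single points at the gas-phase geometries and is set against the gas phase; 0.5 kcal/mol or less counts as about the same. The calculation finds a barrier of 39.8 kcal/mol in the gas phase for this step. In acetonitrile the conductor-like model lowers the barrier by 1.5 kcal/mol and SMD lowers it by 0.9 kcal/mol. In toluene the conductor-like model lowers the barrier by 0.7 kcal/mol and SMD lowers it by 0.2 kcal/mol: the second counts as about the same as in the gas phase. Acetonitrile leaves the barrier 0.8 kcal/mol below where toluene leaves it, both in the conductor-like model. Charges are IAO charges. The labelled atoms are C9, C6, C2, C1, C5 and O3, the ring atoms of the reactant as drawn; at them C6-C9 and C5-O3 break, C6-C2, C1-C5 and O3-C9 rise to double bonds, and C2-C1 drops to a single bond. The labelled atoms bear about as much charge, whatever its sign, at the transition state as at the reactant end of the path. Take 100 steps computed alike whose labelled atoms bear about as much charge, signs aside, at the transition state: acetonitrile in the conductor-like model lowers the barrier in 51 of them, leaves it about the same in 33 and raises it in 16; this step is among the 51 with the lower barrier; in SMD acetonitrile lowers this step's barrier.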